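`C1CC1[N+:2](=[CH2:9])[O-:6].FC(F)[C:8](C(F)(F)F)=[O:3]`

What changes, atom by atom, when this nitrone meets this ketone? Start with the groups as drawn. A cyclopropyl ring sits on N2 of `C1CC1[N+:2](=[CH2:9])[O-:6]`, and a difluoromethyl group and a trifluoromethyl group sit on C8 of `FC(F)[C:8](C(F)(F)F)=[O:3]`; the other side of the arrow holds the single product `FC(F)[C@:8]1(C(F)(F)F)[O:6][N:2](C2CC2)[CH2:9][O:3]1`. As drawn, from left to right, this step is a 1,3-dipolar cycloaddition of a nitrone to a carbonyl group.

Take the nitrone atom by atom. N2 carries a formal positive charge and has three neighbours: the cyclopropyl ring carbon, O6, and C9, a methylene end joined to N2 by a double bond. O6 carries the formal negative charge and is held to N2 by a single bond. In the ketone, C8 is the carbonyl carbon, doubly bonded to O3, and its two other neighbours are the two fluorinated carbons, leaving it with no hydrogen.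

Two bonds form: C9-O3 joins the methylene end to the carbonyl oxygen, and O6-C8 joins the nitrone oxygen to the carbonyl carbon. C9-N2 drops to a single bond, and O3-C8 drops to a single bond. The product holds every atom of both molecules, and its new ring has five members. Their order around the ring is N2, O6, C8, O3, C9. N2 and O6 carry no formal charge in the product. C8 has four different neighbours, the two oxygens and the two fluorinated carbons, and the product is drawn with one configuration at that centre.

All energies are electronic energies in the gas phase; by reaction energy is meant the difference between the separate, relaxed molecules of the two sides; both levels are run on one set of geometries, from B3LYP-D3(BJ)/def2-SVP. The reaction energy of this step is -22.8 kcal/mol at B3LYP/def2-SVP, -28.8 kcal/mol at B3LYP-D3(BJ)/def2-SVP: a shift of -6.0 kcal/mol. Over 36 counted steps of this class, the median shift is -6.6 kcal/mol and eight of ten fall between -7.4 kcal/mol and -5.2 kcal/mol; among those counted, this step lies inside that span. With a further step of this class in hand, the reaction energy at B3LYP-D3(BJ)/def2-SVP is estimated as the one at B3LYP/def2-SVP less 6.6 kcal/mol, usually to within 1.4 kcal/mol, as far as that span reaches from the median; that margin is on the change of level alone. Applied to this step, the rule turns -22.8 kcal/mol into -29.4 kcal/mol (less 6.6 kcal/mol); at B3LYP-D3(BJ)/def2-SVP the calculation gives -28.8 kcal/mol; the two values lie 0.6 kcal/mol apart, inside the margin.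

How often such an estimate holds was counted on some computed cases of the class; for further cases it may hold less often.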